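Which bonds have to be made and broken in `C/[N:5]=[C:8](\c1ccccc1Cl)[O:7][c:1]1ccccc1>>C[N:5]([C:8](c1ccccc1Cl)=[O:7])[c:1]1ccccc1`, and how high is the barrier of this step?

As drawn, from left to right, this step is a Chapman rearrangement.

The bond to be made is C1-N5, and the bond to be broken is C1-O7. C1 is a ring carbon of an unsubstituted phenyl group, and O7 is its one substituent in the reactant. The five other carbons of that six-membered ring each bear a hydrogen, and they keep those hydrogens on both sides of the arrow.

The reactant is an aryl imidate. Its carbon C8 has three neighbours: O7 through a single bond, N5 through a double bond, and a benzene ring that carries chlorine on the carbon next to the point of attachment. O7 links C8 to C1. N5 has two neighbours in the reactant, C8 and the carbon of a methyl group.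

Two further bonds change their order. O7-C8 rises to a double bond, and C8-N5 drops to a single bond. The chlorine-bearing ring remains on C8, and the methyl group remains on N5. Neither drawn structure carries a formal charge, and no atom is gained or lost between them.

The product is a tertiary amide. Its N5 bears the phenyl group through the new bond to C1, and O7 is now a carbonyl oxygen with C8 as its one neighbour.

Electronic energies in the gas phase, barriers from the reactant at its lowest located minimum; both levels on geometries from B3LYP-D3(BJ)/def2-SVP.

The barrier of this step: 40.9 kcal/mol at B3LYP-D3(BJ)/def2-SVP; 41.0 kcal/mol at B3LYP-D3(BJ)/def2-TZVP; the move, +0.1 kcal/mol.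

Of its class 117 steps are computed alike: for them that move has a median of -0.5 kcal/mol, and eight of ten lie between -1.8 kcal/mol and +0.1 kcal/mol: this step lies at the upper edge of that span.

A small median move, -0.5 kcal/mol: what counts on a next step of this class computed alike is the allowance, 1.3 kcal/mol around the barrier at B3LYP-D3(BJ)/def2-SVP with the median added: it held in eight of ten or more of these steps.

For this step too the sum came within the allowance: 40.4 kcal/mol, 0.6 kcal/mol from its barrier at B3LYP-D3(BJ)/def2-TZVP; with nothing added the two barriers lie 0.1 kcal/mol apart; this step is one of the 117 steps counted.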